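To make and break in `Br[C:1]#[CH:5].C[BH:3]C>>C[B:3](C)[C:1](Br)=[CH2:5]`: C1-B3 and C5-H3 are the two new bonds, and B3-H3 is the one that breaks. The step drawn here, read from left to right, is a hydroboration of an alkyne by a free monomeric borane, boron and hydrogen adding to one side over four centres. The alkyne is bromoethyne, `[CH:5]#[C:1]Br`, a two-carbon chain with C1-C5 as its triple bond. C1 carries the bromine atom, and C5 is the terminal carbon with one hydrogen atom of its own. The borane is dimethylborane, `C[BH:3]C`: B3 carries two methyl groups and the hydrogen H3, and so has three neighbours. The new bonds sit on different carbons of the alkyne: boron goes on the bromine-bearing C1, and H3 goes on the terminal C5. In the product, `[CH2:5]=[C:1](Br)[B:3](C)C`, C1-C5 is a double bond, C1 bears the bromine atom and B3, C5 is a methylene end with the former H3 as its second hydrogen, and B3 bears C1 in place of H3. B3LYP-D3(BJ)/def2-SVP for energies, geometries and harmonic frequencies alike, ideal gases at 298.15 K and 1 atm each; in this class two molecules meet at the saddle point, and barriers count from the separated molecules. From electronic to Gibbs free energy a barrier adds three changes: zero-point energy, thermal enthalpy, and entropy times minus the temperature. In free energy the barrier of this step reads 14.5 kcal/mol, in electronic energy 2.0 kcal/mol: they differ by the correction, +12.5 kcal/mol. By itself the entropy term is +11.7 kcal/mol: two molecules that moved freely are one unit at the saddle point, and that motion is now vibration. Four in five of 76 counted steps of the class show a correction from +10.9 kcal/mol to +14.5 kcal/mol, median +13.5 kcal/mol; this step's correction lies inside that range. A margin of 2.6 kcal/mol around the electronic barrier plus 13.5 kcal/mol took in at least four in five of these steps: keep it for a further step. Applied here the rule yields 15.5 kcal/mol, the calculation 14.5 kcal/mol; that leaves 1.0 kcal/mol, which is inside the margin.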